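`COC(=O)[N-:6]/[N+:4](C)=[N:1]/C.FC(F)(F)[C:9]#[CH:2]>>COC(=O)[N:6]1[N:4](C)[N:1](C)[C:9](C(F)(F)F)=[CH:2]1`

`COC(=O)[N-:6]/[N+:4](C)=[N:1]/C.Br[C:9]#[CH:2]>>COC(=O)[N:6]1[N:4](C)[N:1](C)[C:9](Br)=[CH:2]1`

One class holds both reactions shown: taken from left to right as drawn, either one is a 1,3-dipolar cycloaddition of an azimine to an alkyne.

The two reactions differ in one group, the substituent on C9: the trifluoromethyl member has a trifluoromethyl group there, the bromo member a bromine atom. On the left-hand side of each reaction stand two separate molecules. One, the same in both members, is the azimine, an open chain of three nitrogen atoms, N6, N4 and N1. N6 bears a methoxycarbonyl group and a formal negative charge, N4 bears a methyl group and a formal positive charge, and N1 bears a methyl group and is doubly bonded to N4. The other molecule is the alkyne, whose triple bond joins C9, bearing the varied group, to C2, bearing a hydrogen atom. On the right-hand side of each reaction stands one neutral molecule with a ring of five atoms: N6, N4, N1, C9 and C2. Two bonds form in both members: N1-C9 and N6-C2. No bond between the labelled atoms is lost outright. N1-N4 drops to a single bond, C9-C2 drops from a triple to a double bond, and the formal charges on N6 and N4 are gone. The varied group sits directly on C9, an atom whose bonds change, on both sides: on the left-hand side at one end of the triple bond, on the right-hand side on the ring carbon that carries the new bond to N1 and the double bond to C2. The carbon end of N6-C2, C2, is bonded to C9 on both sides.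

Lower means further towards the negative; at 1.0 kcal/mol or less apart, two reaction energies are too close to call; a reaction energy is, for both members, the difference between the separate, relaxed molecules of the two sides, left-hand side subtracted from right-hand side; structures are not part of the comparison: reactants and products are those optimised at B3LYP-D3(BJ)/def2-SVP for both levels; what is compared throughout is the electronic reaction energy in the gas phase.

At M06-2X/def2-TZVP the reaction energy of the trifluoromethyl member is -67.3 kcal/mol and that of the bromo member -64.7 kcal/mol; the two differ by 2.6 kcal/mol, with the trifluoromethyl member the lower.

For the reaction energy at ωB97M-V/def2-TZVP the calculation returns -68.9 kcal/mol for the trifluoromethyl member and -66.9 kcal/mol for the bromo member, so that the trifluoromethyl member lies 2.0 kcal/mol lower.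

The difference, the bromo member's reaction energy less the trifluoromethyl member's, is itself a reaction energy: that of a formal exchange, the bromo member's reaction run forwards and the trifluoromethyl member's run backwards.

The shifts from M06-2X/def2-TZVP to ωB97M-V/def2-TZVP are -1.6 kcal/mol (the trifluoromethyl member) and -2.2 kcal/mol (the bromo member); that takes the difference from +2.6 kcal/mol to +2.0 kcal/mol: a change of 0.6 kcal/mol.

From 377 reactions of this class 570 pairs were formed and counted: the median shift of a reaction energy is 2.8 kcal/mol in size, the median change of a difference 0.3 kcal/mol; eight in ten differences change by 0.7 kcal/mol or less; ranking is possible at M06-2X/def2-TZVP for 473 pairs: at ωB97M-V/def2-TZVP the ranking comes out the same in 444, opposite in none, too close to call in 29; this pair is part of that count.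

If a further pair from the class is to be judged, no correction is applied: the difference at M06-2X/def2-TZVP is taken over at ωB97M-V/def2-TZVP, and eight times out of ten that misses by 0.7 kcal/mol or less; of the 473 ranked pairs the ranking survives in 444; single reaction energies are shifted at least twice as much, 2.8 kcal/mol against 0.3 kcal/mol in the median; agreement between the two settings is counted; the accuracy of either level is a separate matter.

Carried over unchanged, this pair's difference would be off by 0.6 kcal/mol, within the 0.7 kcal/mol allowed; and the trifluoromethyl member keeps the lower reaction energy from M06-2X/def2-TZVP to ωB97M-V/def2-TZVP.

How often such an estimate holds was counted on some computed cases of the class; for further cases it may hold less often.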